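What does the reaction `C[C:1]1=[CH:10][CH:5]=[C:9](c2ccco2)[CH2:2][S:4](=O)(=O)[CH2:7]1>>C[C:1](/[CH:10]=[CH:5]\[C:9](c1ccco1)=[CH2:2])=[CH2:7].O=[S:4]=O` involve, and what barrier does the calculation give for it among the steps of its class?

The bonds C2-S4 and C7-S4 have to break, and the drawing calls for no bond between atoms that were apart. As drawn, from left to right, this step is a cheletropic loss of sulfur dioxide from a 2,7-dihydrothiepine 1,1-dioxide to a hexa-1,3,5-triene whose middle double bond is cis along the chain.

The reactant `C[C:1]1=[CH:10][CH:5]=[C:9](c2ccco2)[CH2:2][S:4](=O)(=O)[CH2:7]1` is a ring of seven atoms, running S4, C2, C9, C5, C10, C1, C7 and back to S4. S4 is a sulfone sulfur: it carries two oxygens and is bonded to the methylene carbons C2 and C7. Within the ring the double bonds are C10-C1 and C9-C5, joined through the single bond C5-C10. C1 carries a methyl group, C9 carries a furan ring through the ring carbon next to the furan oxygen, and C5 and C10 carry one hydrogen each.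

S4 leaves with its two oxygens as `O=S=O`, and the carbon ring opens to the chain `[CH2:7]=[C:1](C)/[CH:10]=[CH:5]\[C:9](=[CH2:2])c1ccco1`. In that chain C2-C9 rises to a double bond, C5-C10 rises to a double bond and C1-C7 rises to a double bond, while C9-C5 drops to a single bond and C10-C1 drops to a single bond. C2 and C7 now end the chain as methylene carbons.

The geometries come from B3LYP-D3(BJ)/def2-SVP; the barriers, electronic energies in the gas phase, count from the reactant at its lowest located minimum. At B3LYP/def2-SVP this step's barrier is 19.6 kcal/mol, at B3LYP-D3(BJ)/def2-SVP 20.5 kcal/mol: a move by +0.9 kcal/mol. That move has a median of +1.6 kcal/mol in its class (109 steps computed alike) and runs from +0.8 kcal/mol to +1.8 kcal/mol in eight of ten: this step lies inside that span. What carries over to a next step computed alike is the barrier at B3LYP/def2-SVP plus the class's median, with an allowance of 0.8 kcal/mol, as an estimate of the barrier at B3LYP-D3(BJ)/def2-SVP: eight of ten or more of the counted steps lay inside. If nothing is added, this step's barrier at B3LYP/def2-SVP is 0.9 kcal/mol off the one at B3LYP-D3(BJ)/def2-SVP; the class's median added gives a sum of 21.2 kcal/mol, 0.7 kcal/mol away: within the allowance. This step belongs to the 109 steps counted. B3LYP-D3(BJ)/def2-SVP puts this step's barrier too low: on the same geometries ωB97M-V/def2-TZVP gives 37.7 kcal/mol.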